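Picture what the forecaster thought on first seeing the structures: it pictured a hydrogen handed from one oxygen to another around a ring of six atoms. Let us read the structures ourselves before going on. The reactant is `CC(N)([C:9](N)=[O:4])[CH:8](C)[CH2:6][OH:3]`, and the products are `CC1(N)[C:9](N)([OH:4])[CH:8]1C` and `[O:3]=[CH2:6]`. Which bonds change? C8-C9 forms and closes a three-membered ring. O4-H3 forms. C8-C6 breaks, O3-H3 breaks, C6-O3 rises to a double bond, and C9-O4 drops to a single bond. The six reacting atoms are O3, H3, O4, C9, C8 and C6.

Now the forecast. The forecaster reasoned that the amide carbon would give up its conjugation with nitrogen and would be forced into a small ring. It reasoned that the reaction should therefore cost a great deal of energy, and that the transition state should look like the product side. The forecaster judged a hydrogen shift between two oxygens to be easy, so it expected H3 to sit between them, a little closer to O4. It expected C8-C9 to be contracted at the saddle point but to stay longer than a ring bond, since it thought the carbon-carbon closure should be less advanced than the hydrogen transfer. The forecaster concluded that the barrier should stand above what related fragmentations ask.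

What does the saddle point look like? The calculation gives lengths of 1.98 Å for C8-C9 and 1.02 Å for O4-H3 and 2.35 Å for C8-C6 and 1.53 Å for O3-H3 at the transition state. To go beyond distances you need a convention: charges are IAO charges and bond orders are Wiberg bond orders in the IAO basis, at B3LYP-D3(BJ)/def2-SVP on the data set's geometries. On the two forming bonds: the bond order of O4-H3 at the transition state, 0.67, is larger than that of C8-C9, 0.41. On the two breaking bonds: the bond order of O3-H3 at the transition state, 0.18, is smaller than that of C8-C6, 0.32. How far has each forming bond come? Here C8-C9 has made 45% of its change in bond order at the transition state, and O4-H3 has made 77% of its change in bond order. For all four bonds, on average the four forming and breaking bonds stand at 67% of their change in bond order. The calculation also gives a synchronicity of 0.89 at the transition state.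

Now you may ask how high the saddle point stands. A word on convention: unless something else is named, an energy here is an electronic energy at B3LYP-D3/TZVP in the gas phase, and a barrier is counted from the reactant as the data set optimised it on its own. Bond orders and charges are ours, at B3LYP-D3(BJ)/def2-SVP on the geometries of the RGD1 data set; the energies are that set's own, at B3LYP-D3/TZVP; the set assigned the saddle point to this reaction with a trained classifier, and it reports no path followed from it at a DFT level. The calculation gives a barrier of 68.5 kcal/mol in electronic energy at B3LYP-D3/TZVP in the gas phase (above the reactant as the data set optimised it on its own). For the two sides it gives a 58.6 kcal/mol reaction energy in electronic energy at B3LYP-D3/TZVP in the gas phase (between the molecules of the two sides, each as the data set optimised it on its own). For the way back it gives a 9.9 kcal/mol reverse barrier in electronic energy at B3LYP-D3/TZVP in the gas phase (above the separate products, each as the data set optimised it on its own).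

That leaves the verdicts, item by item. On the barrier: the blind forecast of 60.0 kcal/mol for the barrier in electronic energy at B3LYP-D3/TZVP in the gas phase (above the reactant as the data set optimised it on its own) came out 8.5 kcal/mol too low. On the character of the saddle point: the blind forecast that the transition state would be late holds: the transition state is late. On the carbon-carbon distance: the blind forecast of 2.10 Å for C8-C9 at the transition state came out 0.12 Å too long, which counts as a hit. On the hydrogen: the forecast of 1.20 Å for O4-H3 came out 0.18 Å too long.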